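In `C=[C:5]=[N:4][CH:7]=[CH2:6]` the central carbon C5 carries a terminal methylene group and a double bond to N4, and N4 carries a vinyl group whose inner carbon is C7 and whose methylene end is C6. In `O=[CH:8]O` the carbon C8 carries H8, a carbonyl oxygen and a hydroxyl group.

What must change to reach `C=[C:5](/[N:4]=[CH:7]\[CH3:6])[C:8](=O)O`? The C8-H8 bond breaks and the C6-H8 bond forms, so C6 ends up as a methyl group. The new C8-C5 bond forms, so C5 ends up holding the carboxyl group. In the same step C5-N4 drops to a single bond, C7-N4 rises to a double bond and C6-C7 drops to a single bond.

Where does the calculation place these changes? All of them belong to one saddle point, where the reacting atoms form a ring of six atoms. That saddle point and the minima on both sides were optimised at B3LYP-D3(BJ)/def2-SVP, and each other level here is a single-point energy on those structures.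

How high is the barrier at the level of the geometry, what do the other levels give on the same structures, and how far does each stand from the first value? For the energies, the level is B3LYP-D3(BJ)/def2-SVP in the gas phase and the energies are given in electronic energy, unless something else is named; a barrier is counted from the separated molecules.

The optimised structures themselves yield a 34.5 kcal/mol barrier in electronic energy above the separated molecules at B3LYP-D3(BJ)/def2-SVP in the gas phase.

And the single points? The first of them, which keeps the basis set of the geometry, gives a 40.8 kcal/mol barrier in electronic energy above the separated molecules at B3LYP/def2-SVP//B3LYP-D3(BJ)/def2-SVP in the gas phase. With a different functional and a different basis set comes a 41.6 kcal/mol barrier in electronic energy above the separated molecules at M06-2X/def2-TZVP//B3LYP-D3(BJ)/def2-SVP in the gas phase. The third single point, with that basis set and yet another functional, yields a 41.5 kcal/mol barrier in electronic energy above the separated molecules at ωB97M-V/def2-TZVP//B3LYP-D3(BJ)/def2-SVP in the gas phase.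

How large is each shift against the geometry's own level? For the first single point, going from B3LYP-D3(BJ)/def2-SVP to B3LYP/def2-SVP//B3LYP-D3(BJ)/def2-SVP, in electronic energy in the gas phase, raises the barrier, counted from the separated molecules, by 6.3 kcal/mol. For the second, going from B3LYP-D3(BJ)/def2-SVP to M06-2X/def2-TZVP//B3LYP-D3(BJ)/def2-SVP, in electronic energy in the gas phase, raises the barrier, counted from the separated molecules, by 7.0 kcal/mol. For the third, going from B3LYP-D3(BJ)/def2-SVP to ωB97M-V/def2-TZVP//B3LYP-D3(BJ)/def2-SVP, in electronic energy in the gas phase, raises the barrier, counted from the separated molecules, by 6.9 kcal/mol.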